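Which of the two new bonds actually carries this step?

Starting from the drawing: `CC(C)/[CH:5]=[S+:3]/[O-:8].CO[C:6](C)=[CH2:7]>>CO[C@:6]1(C)[O:8][S:3][C@@H:5](C(C)C)[CH2:7]1`. The step drawn here, read from left to right, is a 1,3-dipolar cycloaddition of a sulfine (a thiocarbonyl oxide) to an alkene. This sulfine has two forms, and this step starts from the one with the larger group on carbon across from the oxygen; its barrier and reaction energy count from that form alone. Partner A is `CC(C)/[CH:5]=[S+:3]/[O-:8]`, which bears S3, C5 and O8, and partner B is `[CH2:7]=[C:6](C)OC`, which bears C6 and C7.

Reading the structures, C5 carries the isopropyl group and one hydrogen and is double-bonded to S3. S3 has the formal positive charge, and O8 on it has the formal negative charge. C6 carries the methoxy group and the methyl group and is double-bonded to the methylene end, C7. C5-C7 and O8-C6 must form, and that closes a five-membered ring of S3, O8, C6, C7 and C5. C7-C6 drops to a single bond, and so does C5-S3. The ends of each partner differ: C6 holds two groups while C7 holds only hydrogens, and C5 is a carbon while O8 is an oxygen. So do the two new bonds grow evenly, or does one run ahead? And which partner gives electrons?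

Now the saddle point, where the reacting atoms make up a ring of five, endo with methyl as the reference group. The optimised structure has lengths of 2.15 Å for C5-C7 and 2.61 Å for O8-C6 at the transition state. The finished ring has C5-C7 at 1.53 Å at the product end of the path and O8-C6 at 1.42 Å. For the progress of each bond, bond orders are Wiberg bond orders in the IAO basis and charges are IAO charges, at B3LYP-D3(BJ)/def2-SVP. The two new bonds show C5-C7 with a bond order of 0.40 at the transition state and O8-C6 with a bond order of 0.14. C5-C7 has covered 40% of the way to its product bond order, and O8-C6 has covered 15% of the way to its product bond order. Along the path O8-C6 lags behind C5-C7, and along the path the bonds change in one stage. The saddle point has a single imaginary frequency of 299i cm-1, and of the stretching of the two forming bonds in the imaginary mode, C5-C7 makes up 75%.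

Where on the path does this structure lie? The saddle point is early.

On the electrons, partner B has given up 0.21 e of charge at the transition state, and partner A has taken up 0.21 e of charge at the transition state. For the frontier orbitals, the gap from the HOMO of partner B to the LUMO of partner A at B3LYP-D3(BJ)/def2-SVP, 4.1 eV, is smaller than the gap from the HOMO of partner A to the LUMO of partner B at B3LYP-D3(BJ)/def2-SVP, 7.5 eV.

Next, the energy. The level is ωB97M-V/def2-TZVP//B3LYP-D3(BJ)/def2-SVP in the gas phase, the energies are given in electronic energy and a barrier is counted from the complex of the two partners, unless something else is named. How high is the climb? The calculation gives an 18.9 kcal/mol barrier in electronic energy above the complex of the two partners at ωB97M-V/def2-TZVP//B3LYP-D3(BJ)/def2-SVP in the gas phase. What does bending each partner into shape cost? The electronic distortion energy of partner A at B3LYP-D3(BJ)/def2-SVP in the gas phase, 12.3 kcal/mol, and that of partner B, 12.1 kcal/mol, are about the same.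

And where does the step end? The path closes with a reaction energy that comes to -36.7 kcal/mol in electronic energy between the minima at the two ends of the path at ωB97M-V/def2-TZVP//B3LYP-D3(BJ)/def2-SVP in the gas phase.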